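On seeing `C/[CH:6]=[CH:9]\[NH2:3].C/[CH:8]=[N:7]\N>>[H]/[N:3]=[CH:9]/[CH:6](C)[CH:8](C)[NH:7]N`, the forecaster thought at once of an ene reaction of the aza type. Partner A is `C/[CH:6]=[CH:9]\[NH2:3]`, which bears H3, N3, C6 and C9, and partner B is `C/[CH:8]=[N:7]\N`, which bears N7 and C8. As drawn, C8-C6 forms and N7-H3 forms while N3-H3 breaks; C9-C6 drops to a single bond, N3-C9 rises to a double bond and C8-N7 drops to a single bond. C6 and C8 each carry a methyl group, and N7 carries a terminal amino group.

The forecaster pictured one cyclic transition state of six atoms. The amino group on C9 should make C6 strongly nucleophilic. The hydrazone carbon C8 should be only modestly electrophilic, since the terminal amino group was expected to push electron density into the carbon-nitrogen double bond. From this mismatch the forecaster inferred an asynchronous transition state. The carbon-carbon bond would form first and the hydrogen transfer would lag. At the saddle point H3 should still sit close to N3, and it should be only loosely engaged with N7. The forecaster reasoned that ene reactions of unactivated partners would be slow, but that the enamine would be a good ene component in a comfortable cyclic geometry. A hydrogen still mostly bound to N3 beside an advanced carbon-carbon bond would place the transition state midway overall, as a central one.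

The calculated saddle point has a single imaginary frequency of 982i cm-1, and the path has a single stage. Within that mode, N3-H3 makes up 57% of the stretching of the three forming and breaking bonds in the imaginary mode, and N7-H3 makes up 41% of the stretching of the three forming and breaking bonds in the imaginary mode. C8-C6 makes up 2% of the stretching of the three forming and breaking bonds in the imaginary mode. Along the path N3-H3 and N7-H3 change together.

The geometry of the moving hydrogen comes next. The path opens with an N3-H3 distance of 1.02 Å at the reactant end of the path, and the saddle point has an N3-H3 distance of 1.40 Å at the transition state. The forecast of 1.15 Å for N3-H3 came out 0.25 Å too short. On the receiving side, the path closes with an N7-H3 distance of 1.02 Å at the product end of the path, and the saddle point has an N7-H3 distance of 1.20 Å at the transition state. The forecast of 1.50 Å for N7-H3 came out 0.30 Å too long. The carbon-carbon contact of the same structure shows a C8-C6 distance of 2.41 Å, and the end of the path shows a C8-C6 distance of 1.57 Å at the product end of the path.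

How far has each bond come at the saddle point? For this question, charges are IAO charges and bond orders are Wiberg bond orders in the IAO basis, at B3LYP-D3(BJ)/def2-SVP. The two bonds to hydrogen stand at N3-H3 with a bond order of 0.36 at the transition state and N7-H3 with a bond order of 0.54, and the carbon-carbon contact stands at C8-C6 with a bond order of 0.29. Expressed as progress, N3-H3 has made 59% of its change in bond order, and N7-H3 has made 58% of its change in bond order. For the carbon-carbon contact, C8-C6 has made 31% of its change in bond order. The forecast that the carbon-carbon bond would form first does not hold: the hydrogen transfer leads. The three forming and breaking bonds have made 49% of their change in bond order on average. The blind forecast that the transition state would be central holds: this is a central transition state.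

The energy of the step remains to be treated. Here the level is M06-2X/def2-TZVP//B3LYP-D3(BJ)/def2-SVP in the gas phase and the energies are given in electronic energy, unless something else is named; a barrier is counted from the separated molecules. Reaching the geometry of the saddle point has its price in each partner: the electronic distortion energy of partner A at B3LYP-D3(BJ)/def2-SVP in the gas phase, 49.2 kcal/mol, is larger than that of partner B, 9.9 kcal/mol. The balance of these terms runs as follows in the smaller basis of the geometry work: the 49.2 kcal/mol of electronic energy to distort partner A, the 9.9 kcal/mol of electronic energy to distort partner B and the electronic interaction energy of -37.9 kcal/mol between them add up to the barrier of 21.2 kcal/mol in electronic energy above the separated molecules at B3LYP-D3(BJ)/def2-SVP in the gas phase. The final figure for the climb is a barrier of 27.7 kcal/mol in electronic energy above the separated molecules at M06-2X/def2-TZVP//B3LYP-D3(BJ)/def2-SVP in the gas phase. The blind forecast of 27.0 kcal/mol for the barrier in electronic energy above the separated molecules at M06-2X/def2-TZVP//B3LYP-D3(BJ)/def2-SVP in the gas phase came out 0.7 kcal/mol too low, which counts as a hit.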